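Look at the left side of `FC(F)(F)[C@@H:6]1[CH:3]=[N:7][CH2:8]1>>FC(F)(F)/[CH:6]=[CH:3]\[N:7]=[CH2:8]`. The trifluoromethyl group sits on C6, a ring carbon that also carries one hydrogen. Next to C6 stand C3, which is double-bonded to N7, and C8, a methylene carbon. The ring as drawn has four atoms. What has to change on the way to the right side? C6-C8 breaks, so the ring opens. C6-C3 rises to a double bond, N7-C8 rises to a double bond, and C3-N7 drops to a single bond. As drawn, from left to right, this step is a four-electron ring opening of a 1-azetine.

How high is the barrier of this step? And when you quote that barrier, which number do you mean? One saddle point can carry several numbers, all of them correct, so let us agree on our terms. For what comes now, the level is ωB97M-V/def2-TZVP//B3LYP-D3(BJ)/def2-SVP in the gas phase and the energies are given in electronic energy, unless something else is named; a barrier is counted from the reactant at its lowest located minimum. The calculation finds a barrier of 40.3 kcal/mol in electronic energy above the reactant at its lowest located minimum at ωB97M-V/def2-TZVP//B3LYP-D3(BJ)/def2-SVP in the gas phase.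

Now walk through the kinds of energy. What about zero-point energy? You get a barrier of 38.6 kcal/mol in electronic energy with zero-point energy above the reactant at its lowest located minimum at ωB97M-V/def2-TZVP//B3LYP-D3(BJ)/def2-SVP in the gas phase. Going from electronic energy to electronic energy with zero-point energy at B3LYP-D3(BJ)/def2-SVP in the gas phase lowers the barrier, counted from the reactant at its lowest located minimum, by 1.7 kcal/mol. And enthalpy? Here you have a barrier of 38.6 kcal/mol in enthalpy above the reactant at its lowest located minimum at ωB97M-V/def2-TZVP//B3LYP-D3(BJ)/def2-SVP in the gas phase. Going from electronic energy to enthalpy at B3LYP-D3(BJ)/def2-SVP in the gas phase lowers the barrier, counted from the reactant at its lowest located minimum, by 1.8 kcal/mol.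

The free energy of activation is the difference in Gibbs free energy between the saddle point and the reactant. For this step you find a barrier of 38.7 kcal/mol in free energy (harmonic, 1 atm) above the reactant at its lowest located minimum at ωB97M-V/def2-TZVP//B3LYP-D3(BJ)/def2-SVP in the gas phase. Going from electronic energy to free energy (harmonic, 1 atm) at B3LYP-D3(BJ)/def2-SVP in the gas phase lowers the barrier, counted from the reactant at its lowest located minimum, by 1.6 kcal/mol. What if the low modes are treated after Grimme? Then the step shows a barrier of 38.8 kcal/mol in free energy (low modes after Grimme, 1 atm) above the reactant at its lowest located minimum at ωB97M-V/def2-TZVP//B3LYP-D3(BJ)/def2-SVP in the gas phase. And the standard state? Change it and you have a barrier of 38.7 kcal/mol in free energy (harmonic, 1 M) above the reactant at its lowest located minimum at ωB97M-V/def2-TZVP//B3LYP-D3(BJ)/def2-SVP in the gas phase. Apply both treatments and you arrive at a barrier of 38.8 kcal/mol in free energy (low modes after Grimme, 1 M) above the reactant at its lowest located minimum at ωB97M-V/def2-TZVP//B3LYP-D3(BJ)/def2-SVP in the gas phase.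

Next, hold the geometries still and change the method. What does each method give? Keeping the structures of the saddle point and of the minima on both sides as B3LYP-D3(BJ)/def2-SVP gave them, the barrier in electronic energy above the reactant at its lowest located minimum in the gas phase is 37.1 kcal/mol at B3LYP-D3(BJ)/def2-SVP, 37.6 kcal/mol at B3LYP-D3(BJ)/6-31G(d), 42.9 kcal/mol at ωB97X-D/def2-SVP and 40.3 kcal/mol at ωB97M-V/def2-TZVP. Take the shifts one at a time. Set against B3LYP-D3(BJ)/def2-SVP, B3LYP-D3(BJ)/6-31G(d)//B3LYP-D3(BJ)/def2-SVP moves the barrier, counted from the reactant at its lowest located minimum, by 0.4 kcal/mol, which counts as about the same, both in electronic energy in the gas phase. And the other one? Set against B3LYP-D3(BJ)/def2-SVP, ωB97X-D/def2-SVP//B3LYP-D3(BJ)/def2-SVP raises the barrier, counted from the reactant at its lowest located minimum, by 5.7 kcal/mol, both in electronic energy in the gas phase.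

Where does the step lead? The step has a reaction energy of 0.3 kcal/mol in electronic energy between the minima at the two ends of the path at ωB97M-V/def2-TZVP//B3LYP-D3(BJ)/def2-SVP in the gas phase. The calculation also gives a reaction energy of -4.2 kcal/mol in electronic energy between the minima at the two ends of the path at B3LYP-D3(BJ)/def2-SVP in the gas phase.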